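In `N#CC[N:5]=[N+:2]=[N-:8].CC(=O)O[CH:4]=[C:6](C)C>>CC(=O)O[C@@H:4]1[N:5](CC#N)[N:2]=[N:8][C:6]1(C)C` two bonds form, N5-C4 and N8-C6. One molecule is an azide carrying a cyanomethyl group, the other an enol acetate whose double bond ends in a carbon with two methyl groups. The product is a five-membered ring holding three nitrogen atoms and two carbon atoms, with the acetate group and the two methyl groups still attached. In the calculation where the path begins, the two partners lie side by side in one complex.

Bond by bond, the Wiberg order (IAO basis, at B3LYP-D3(BJ)/def2-SVP) at the reactant end of the path, then at the transition state, then at the product end: N5-C4 0.00, 0.28, 0.99; N8-C6 0.00, 0.36, 0.95; N5-N2 1.53, 1.39, 1.10; C4-C6 1.82, 1.45, 0.95; N2-N8 2.31, 2.07, 1.85. The synchronicity at the transition state is 0.85: it is counted only over the bonds that form or break (N5-C4 and N8-C6), not over those that only change their order, and 1 would mean that all of them have gone through the same share of their change in bond order. N8 is the outer nitrogen of the azide and C6 is the alkene carbon with the two methyl groups. For the bond N8-C6, the vibrational analysis shows that the transition state has a single imaginary frequency of 355i cm-1; of the stretching of the two forming bonds in that mode N8-C6 makes up the largest share, 62%.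

Atom by atom, the IAO charge, at B3LYP-D3(BJ)/def2-SVP, in e at the reactant end of the path, the transition state, the product end: N5 -0.28, -0.24, -0.12; N2 0.33, 0.17, -0.03; N8 -0.17, -0.16, -0.17; C4 0.00, 0.08, 0.14; C6 0.01, 0.02, 0.11. N2 is the middle nitrogen of the azide, drawn with a formal positive charge between N5 and N8, and in the ring it is drawn neutral with a double bond to N8. At this atom on the way to the transition state N2 has become more negative by 0.16 e: the largest such shift among the labelled atoms. The larger part of the shift in charge on the labelled atoms takes place after the transition state. Both bonds of the azide chain end at N2, and here are the Wiberg orders of an atom's own changing bonds, summed at the reactant end of the path, then at the transition state, then at the product end: N2 (N5-N2 and N2-N8): 3.84, 3.46, 2.95, with a value at the transition state that is neither its lowest nor its highest by as much as 0.10.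

For the ring closure between the azide and the enol acetate the computed result is a 15.6 kcal/mol barrier in electronic energy above the separated molecules at ωB97M-V/def2-TZVP//B3LYP-D3(BJ)/def2-SVP in the gas phase.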